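`CC(N)[CH2:1][NH:2][CH:8](C)[CH:5](C)C`

The bonds of this step change in a ring of five reacting atoms at the saddle point, C1, N2, C8, C5 and H1, in the reaction `CC(N)[CH2:1][NH:2][CH:8](C)[CH:5](C)C>>C[C@H](N)/[CH:1]=[NH+:2]/[CH-:8]C.C[CH2:5]C`. In this step a carbon-hydrogen bond forms, a carbon-carbon bond breaks, a carbon-hydrogen bond breaks and a carbon-nitrogen single bond becomes a double bond; the steps of its class, steps that start from one molecule, taken from two public data sets and computed anew, all share this pattern of bonds between the same elements. Membership goes by the changing bonds and by which of them share an atom, not by what else the molecule bears; the largest member has 10 non-hydrogen atoms.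

What is the starting molecule? It is one open-chain diamine with a primary amino group and a secondary amine nitrogen, N2. N2 bears one hydrogen and joins C1 to C8. C1 is a methylene carbon: it bears H1, a second hydrogen and the carbon that carries the primary amino group and a methyl group.

What stands on the other side of N2? C8 bears one hydrogen and a methyl group, and it is bonded to C5. C5 bears one hydrogen and two methyl groups, and these three carbons make up an isopropyl group on C8.

Which bonds are lost, and which are new? C8-C5 breaks, and this parts the molecule in two. C1-H1 breaks as well. C5-H1 forms at the carbon cut from C8. C1-N2 rises to a double bond.

What comes out? Two molecules come out. One is propane, `C[CH2:5]C`, in which C5 now bears the former H1 beside its own hydrogen and its two methyl groups. The other, `C[C@H](N)/[CH:1]=[NH+:2]/[CH-:8]C`, is drawn with a formal positive charge on N2 and a formal negative charge on C8, and C1 now bears a single hydrogen.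

Both barriers count from the minimum at the reactant end of the path, at B3LYP-D3(BJ)/def2-SVP in the gas phase, with geometries and harmonic frequencies of that level; in this class one molecule passes through the saddle point. To the electronic barrier is added the change in zero-point energy, the energy that a molecule's vibrations keep even at absolute zero. This step's barrier: 74.7 kcal/mol in electronic energy, 68.8 kcal/mol with zero-point energy; the correction is -5.9 kcal/mol. 69 steps of the class are counted: their median correction is -5.8 kcal/mol, and four of five run from -6.5 kcal/mol to -4.4 kcal/mol; this step's correction lies inside that range. Taking 5.8 kcal/mol off the electronic barrier of each of these steps gave the one with zero-point energy to within 1.4 kcal/mol in at least four cases in five: the margin to keep. Tried on this step: 74.7 kcal/mol with 5.8 kcal/mol taken off comes to 68.9 kcal/mol; the calculation gives 68.8 kcal/mol: 0.1 kcal/mol off, inside the margin. On the same geometries the more reliable ωB97M-V/def2-TZVP gives this step an electronic barrier of 84.3 kcal/mol.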